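Which way does the ring close here, endo or exo, and how high is the barrier on each path?

I start with the structures. The diene is `N#C/[CH:5]=[CH:3]/[CH:2]=[CH2:4]`. It carries a cyano group on C5. Its other terminus, C4, is a plain methylene end. The partner is `CN1C(=O)[CH:1]=[CH:6]C1=O`, a five-membered imide ring with a methyl group on nitrogen. Its ring double bond is C1-C6, and each of these two carbons sits next to a carbonyl group.

Now the bonds. C4-C1 forms. C5-C6 forms. Those are the two new bonds. C4-C2 drops to a single bond. C3-C5 drops to a single bond. C1-C6 drops to a single bond. C2-C3 rises to a double bond. The reacting atoms form a ring of six atoms at the transition state. I write the whole change out once: `N#C/[CH:5]=[CH:3]/[CH:2]=[CH2:4].CN1C(=O)[CH:1]=[CH:6]C1=O>>CN1C(=O)[C@H:1]2[CH2:4][CH:2]=[CH:3][C@@H:5](C#N)[C@H:6]2C1=O`.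

Where is the fork? The bond list is identical for both paths. I cannot tell them apart by which bonds change. They go by their names, endo and exo, and they end in two different stereoisomers. The endo path leads to `CN1C(=O)[C@@H:6]2[C@H:5](C#N)[CH:3]=[CH:2][CH2:4][C@@H:1]2C1=O`. The exo path leads to `CN1C(=O)[C@H:6]2[C@H:1]([CH2:4][CH:2]=[CH:3][C@@H:5]2C#N)C1=O`. The difference lies at C5, the carbon that holds the cyano group, relative to the two ring-fusion carbons C1 and C6.

What is open, then? How far has each transition state come? Do the two saddle points differ in their bonds or charges? How high is each barrier? Do the products differ in energy?

I take the position along the path as my starting question. To fix the terms, charges are IAO charges and bond orders are Wiberg bond orders in the IAO basis, at B3LYP-D3(BJ)/def2-SVP. In the calculation, the transition state is early in both paths. Next I set the two saddle points side by side. By the computed values, the two paths are about the same in the mean share of their change in bond order that the two forming bonds have made, the charge on C4, the charge on C5, the charge on C1, the charge on C6 and the synchronicity, all at the transition state. I leave that there and move on to energies.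

I need a convention before any energy appears: what follows is electronic energy at ωB97M-V/def2-TZVP on geometries from B3LYP-D3(BJ)/def2-SVP in the gas phase wherever nothing else is named, with each barrier counted from the separated molecules.

The products come next. For the two stereoisomers, the reaction energy in electronic energy between the separate, relaxed molecules of the two sides at ωB97M-V/def2-TZVP//B3LYP-D3(BJ)/def2-SVP in the gas phase on the exo path, -44.2 kcal/mol, and that on the endo path, -45.2 kcal/mol, are about the same.

Now the barriers, from the common zero of the two separated molecules. I look at the level of the geometries to begin with. There, the barrier in electronic energy above the separated molecules at B3LYP-D3(BJ)/def2-SVP in the gas phase on the exo path, 10.8 kcal/mol, is higher than that on the endo path, 8.1 kcal/mol.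

Then the reference level, which I commit to for the verdict. The calculation finds that going from the exo path to the endo path lowers the barrier in electronic energy above the separated molecules at ωB97M-V/def2-TZVP//B3LYP-D3(BJ)/def2-SVP in the gas phase by 2.7 kcal/mol, from 17.7 kcal/mol to 15.0 kcal/mol.

That brings me back to my opening question, and on these electronic barriers the endo path is favoured over the exo path, of the paths computed.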